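`C/[C-:8]=[C:9](\N)[N@H+:3](N)[CH2:6]C`

Notes to self on the ethyl shift. The bonds in play: C6-C8 forms and C6-N3 breaks. That is the whole drawn change.

The reactant is `C/[C-:8]=[C:9](\N)[N@H+:3](N)[CH2:6]C`. N3 carries the formal positive charge and holds four substituents: a hydrogen, an amino group, the methylene carbon C6 of the ethyl group, and the alkene carbon C9. C8 is the other alkene carbon; it bears a methyl group and the formal negative charge. C9 also carries an amino group. So the two charged atoms, N3 and C8, are both joined to C9, and C6 has to travel from one of them to the other. The product is `C/[C:8](=[C:9](\N)[NH:3]N)[CH2:6]C`: no formal charges, the ethyl group now on C8, and N3 left as the inner nitrogen of a hydrazine unit on C9. The full labelled equation is `C/[C-:8]=[C:9](\N)[N@H+:3](N)[CH2:6]C>>C/[C:8](=[C:9](\N)[NH:3]N)[CH2:6]C`.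

Questions for the walk along the path. Where does C6 stand, relative to N3 and to C8, at the start of the bond changes and at their end? Where on that stretch does the transition state lie? Does the transfer run in one stage or in several? How high is the barrier?

Two conventions to fix. On bond orders: by bond order is meant the Wiberg bond order in the IAO basis. On energies: what follows is electronic energy at B3LYP-D3(BJ)/def2-SVP in the gas phase wherever nothing else is named, with each barrier counted from the minimum at the reactant end of the path.

Start at the reactant end, looking at the two distances from C6. 4% into the stretch of the path in which the bonds change, the electronic energy at B3LYP-D3(BJ)/def2-SVP in the gas phase stands at 21.7 kcal/mol above the minimum at the reactant end of the path; C6-C8 is 2.56 Å long (bond order 0.06), C6-N3 is 1.62 Å long (0.87).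

Next thing to locate is the top of the profile. In the calculation, the transition state lies at 39% of the stretch of the path in which the bonds change. The same two contacts of C6 are worth writing down there: 39% into the stretch of the path in which the bonds change, the electronic energy at B3LYP-D3(BJ)/def2-SVP in the gas phase stands at 42.3 kcal/mol above the minimum at the reactant end of the path; C6-C8 is 2.41 Å long (bond order 0.40), C6-N3 is 2.05 Å long (0.42). As a label for this saddle point, judged by how far the bond changes have come, the transition state is central.

For the progress of each bond I keep the computed markers side by side, with no comment from me: C6-N3 is half changed at 36% of the stretch of the path in which the bonds change, and C6-C8 is half changed at 47% of that stretch. On the shape of the whole transfer, along the path the bonds change in one stage.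

Now the height. The climb from the charged reactant to the saddle point comes out as a barrier in electronic energy above the minimum at the reactant end of the path at B3LYP-D3(BJ)/def2-SVP in the gas phase that comes to 42.3 kcal/mol. A single-point energy on the same geometries yields a barrier in electronic energy above the minimum at the reactant end of the path at ωB97M-V/def2-TZVP//B3LYP-D3(BJ)/def2-SVP in the gas phase that comes to 47.9 kcal/mol.

What remains is the product end, where C6 is to be checked once again against both partners. 98% into the stretch of the path in which the bonds change, the electronic energy at B3LYP-D3(BJ)/def2-SVP in the gas phase stands at 21.1 kcal/mol below the minimum at the reactant end of the path; C6-C8 is 1.85 Å long (bond order 0.93), C6-N3 is 2.50 Å long (0.03).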